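In `FC(F)(F)/[CH:3]=[CH:4]/[CH:7]=[CH2:2].CCC(=O)/[CH:6]=[CH:8]\C>>CCC(=O)[C@H:6]1[CH2:2][CH:7]=[CH:4][C@@H:3](C(F)(F)F)[C@H:8]1C` I have to make two bonds, C2-C6 and C3-C8, and I break none outright. The drawing also moves the double bonds. C2-C7 drops to a single bond, C4-C3 drops to a single bond, C6-C8 drops to a single bond, and C7-C4 rises to a double bond.

The step drawn here, read from left to right, is a Diels-Alder reaction.

Partner A is `[CH2:2]=[CH:7]/[CH:4]=[CH:3]/C(F)(F)F`, which bears C2, C3, C4 and C7, and partner B is `C/[CH:8]=[CH:6]\C(=O)CC`, which bears C6 and C8.

Now the groups. C3 carries the trifluoromethyl group. C6 carries the propanoyl group. C8 carries a methyl group. C2 is a methylene end. The product ring has six atoms: C2, C7, C4, C3, C8 and C6. So each new bond joins an end of the four-carbon chain to one carbon of the other partner.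

I have three things to settle. Which frontier orbital pair lies closer? How far have the new bonds come at the saddle point? What does it cost to get there?

I take the orbitals. The gap from the HOMO of partner B to the LUMO of partner A at B3LYP-D3(BJ)/def2-SVP, 4.8 eV, is smaller than the gap from the HOMO of partner A to the LUMO of partner B at B3LYP-D3(BJ)/def2-SVP, 5.6 eV.

Next I go to the geometry. The saddle point has lengths of 2.32 Å for C2-C6 and 2.20 Å for C3-C8 at the transition state. I set those beside the finished ring, which has C2-C6 at 1.53 Å at the product end of the path and C3-C8 at 1.55 Å.

Lengths alone leave me short of a measure of progress, so I bring in bond orders. The charges are IAO charges and the bond orders are of Wiberg's kind, in the IAO basis, at B3LYP-D3(BJ)/def2-SVP.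

Which of the two new bonds has come further? The bond order of C3-C8 at the transition state, 0.38, is larger than that of C2-C6, 0.31. In terms of progress, C2-C6 has made 32% of its change in bond order at the transition state, and C3-C8 has made 39% of its change in bond order. The two forming bonds show a synchronicity of 0.90 at the transition state.

And the old double bond of partner B? At the saddle point I read a C6-C8 bond order of 1.43 at the transition state.

Where does that place the saddle point between the two ends? This is an early transition state. Is there an intermediate to look for? The path runs in one stage.

Now I can ask for the height. Unless something else is named, barriers are counted from the separated molecules and given in electronic energy, in the gas phase, at ωB97X-D/def2-SVP//B3LYP-D3(BJ)/def2-SVP. The calculation gives a barrier of 17.3 kcal/mol above the separated molecules, in electronic energy at ωB97X-D/def2-SVP//B3LYP-D3(BJ)/def2-SVP in the gas phase.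

What does it cost to bend each partner into shape? The electronic distortion energy of partner A at B3LYP-D3(BJ)/def2-SVP in the gas phase, 20.0 kcal/mol, is larger than that of partner B, 12.0 kcal/mol. Against that cost I set an electronic interaction energy of -18.6 kcal/mol between the two distorted partners at the transition state at B3LYP-D3(BJ)/def2-SVP in the gas phase.

Where does the step end? I finish with a reaction energy that comes to -52.8 kcal/mol between the separate, relaxed molecules of the two sides, in electronic energy at ωB97X-D/def2-SVP//B3LYP-D3(BJ)/def2-SVP in the gas phase. For steps of this kind the more reliable ωB97M-V/def2-TZVP puts the reaction energy about 6 kcal/mol higher than ωB97X-D/def2-SVP does, which would make it about -47 kcal/mol for this step.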